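Two bonds change in `C#C[N@@H+:8]([O-:2])[CH:5]=C>>C#C[NH:8][O:2][CH:5]=C`: C5-O2 forms and N8-C5 breaks. Which other reactions change the same two bonds, and what do their numbers say about this one before its own saddle point is consulted?

The drawings come before the statistics. In the reactant `C#C[N@@H+:8]([O-:2])[CH:5]=C` the nitrogen N8 carries a formal positive charge and four substituents: a hydrogen, an ethynyl group, the oxide oxygen O2 with its formal negative charge, and the vinyl carbon C5. In the product `C#C[NH:8][O:2][CH:5]=C` the formal charges are gone. N8 keeps its hydrogen, its ethynyl group and its bond to O2, while the vinyl group is now attached through C5 to O2. The vinyl group therefore migrates from nitrogen to the neighbouring oxygen, and the reacting atoms N8, O2 and C5 form a ring of three atoms at the transition state. The ethynyl group and the carbon-carbon double bond of the vinyl group are drawn alike on both sides of the arrow.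

What makes a set of reactions comparable with this one? The class is defined by the bonds that form and break (C5-O2 forms, and N8-C5 breaks), by one reactant molecule and by the RGD1 data set, computed anew at B3LYP-D3(BJ)/def2-SVP; nothing else is shared by rule. The numbers of the class are counted over the 47 reactions of this class from the RGD1 data set that we have computed anew, each with a path of our own that joins its two ends.

Geometry is the natural place to begin, and the question is how far C5 lies from its two partners at the saddle point. For the forming bond, the spread of the set runs from a 10th-percentile C5-O2 length of 1.65 Å at the transition states of the class to a 90th-percentile C5-O2 length of 2.05 Å. Applied to the present case, the class card's estimate of 1.71 Å for C5-O2 at the transition state, made without this reaction, came out exactly right. For the breaking bond, the class card's estimate of 1.59 Å for N8-C5 at the transition state, made without this reaction, came out 0.01 Å too long. The optimised saddle point of this reaction itself has C5-O2 at 1.71 Å and N8-C5 at 1.58 Å at the transition state. As to its place along the path, the transition state is early.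

How high is the climb? A convention is needed before an energy can be quoted: the level is ωB97M-V/def2-TZVP//B3LYP-D3(BJ)/def2-SVP in the gas phase and the energies are given in electronic energy, unless something else is named; a barrier is counted from the minimum at the reactant end of the path. The anchor for the energy is a median barrier of the class of 27.2 kcal/mol in electronic energy above the minimum at the reactant end of the path. Around it the distribution extends from a 10th-percentile barrier of the class of 18.2 kcal/mol to a 90th-percentile barrier of the class of 35.3 kcal/mol. This median is a statistic of the set and is not this reaction's barrier. The thermochemical counterpart is a median reaction energy of the class of -24.0 kcal/mol in electronic energy.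

What does the card then say for the vinyl migration under discussion? Here the class card's estimate of 26.9 kcal/mol for the barrier in electronic energy above the minimum at the reactant end of the path at ωB97M-V/def2-TZVP//B3LYP-D3(BJ)/def2-SVP in the gas phase, made without this reaction, came out 0.9 kcal/mol too low. How reliable is such a procedure across the set? The count over the set yields a mean absolute error of 8.0 kcal/mol for the card's own estimate of the barrier in electronic energy (the median of the other members), each member left out in turn. The estimate is a statistical statement and not a calculation of this reaction, so the reaction's own energies remain to be given. For the vinyl migration itself the calculation finds a barrier of 27.8 kcal/mol in electronic energy above the minimum at the reactant end of the path at ωB97M-V/def2-TZVP//B3LYP-D3(BJ)/def2-SVP in the gas phase. The accompanying thermochemistry of the rearrangement is a reaction energy of -31.1 kcal/mol in electronic energy between the minima at the two ends of the path at ωB97M-V/def2-TZVP//B3LYP-D3(BJ)/def2-SVP in the gas phase.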